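In `C[C:8]#[N+:2][CH2-:6]` a methyl group sits on C8 and C6 is a methylene end, with N2 between them. N2 bears the formal positive charge and C6 the formal negative one. In `CCN(C)[C:9]#[N:1]` C9 carries an amino nitrogen with an ethyl and a methyl group, and C9 is joined to N1 by a triple bond.

Which bonds have to form? The product is `CCN(C)[C:9]1=[N:1][CH2:6][N:2]=[C:8]1C`, a five-membered ring of C9, N1, C6, N2 and C8. Two bonds form, C8-C9 and C6-N1, and C9-N1 and C8-N2, both triple bonds before, are drawn as double bonds in the ring. The step drawn here, read from left to right, is a 1,3-dipolar cycloaddition of a nitrile ylide to a nitrile.

How high is the barrier, and how far does that number differ from level to level? The saddle point and the minima on both sides were optimised at B3LYP-D3(BJ)/def2-SVP in the gas phase. Each other level here is a single point on those geometries.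

Start with the level of the geometries. What follows is electronic energy at B3LYP-D3(BJ)/def2-SVP in the gas phase wherever nothing else is named, with each barrier counted from the separated molecules. The calculation arrives at a barrier in electronic energy above the separated molecules at B3LYP-D3(BJ)/def2-SVP in the gas phase that comes to 5.5 kcal/mol.

What do the other levels give for this saddle point? The second level yields a barrier in electronic energy above the separated molecules at B3LYP/def2-SVP//B3LYP-D3(BJ)/def2-SVP in the gas phase that comes to 12.2 kcal/mol. The third level yields a barrier in electronic energy above the separated molecules at ωB97X-D/def2-TZVP//B3LYP-D3(BJ)/def2-SVP in the gas phase that comes to 9.1 kcal/mol.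

What does each level say of the two ends of the step? The level of the geometries has a reaction energy of -69.0 kcal/mol in electronic energy between the separate, relaxed molecules of the two sides at B3LYP-D3(BJ)/def2-SVP in the gas phase. The second level has a reaction energy of -61.9 kcal/mol in electronic energy between the separate, relaxed molecules of the two sides at B3LYP/def2-SVP//B3LYP-D3(BJ)/def2-SVP in the gas phase. The third level has a reaction energy of -71.6 kcal/mol in electronic energy between the separate, relaxed molecules of the two sides at ωB97X-D/def2-TZVP//B3LYP-D3(BJ)/def2-SVP in the gas phase.

How far does each barrier lie from the one at the level of the geometries? Take the second level. Going from B3LYP-D3(BJ)/def2-SVP to B3LYP/def2-SVP//B3LYP-D3(BJ)/def2-SVP, in electronic energy in the gas phase, raises the barrier, counted from the separated molecules, by 6.7 kcal/mol. Then the third level. Going from B3LYP-D3(BJ)/def2-SVP to ωB97X-D/def2-TZVP//B3LYP-D3(BJ)/def2-SVP, in electronic energy in the gas phase, raises the barrier, counted from the separated molecules, by 3.6 kcal/mol.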